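Which groups sit on or next to the reacting atoms of this step? Here it is as drawn: `[CH2:3]=[N+:5]=[N-:2].COC(=O)C1=CC(=O)[CH:6]=[CH:1]C1=O>>COC(=O)C1=CC(=O)[C@H:6]2[CH2:3][N:5]=[N:2][C@H:1]2C1=O`. As drawn, from left to right, this step is a 1,3-dipolar cycloaddition of a diazo compound to an alkene.

Take the left side, where you have two molecules. The smaller one is diazomethane, with three heavy atoms in a row: C3, a methylene end, is double-bonded to N5, and N5 is double-bonded to N2. N5 carries the positive formal charge, N2 the negative one. The larger one is a six-membered carbon ring with two ketone carbonyl groups opposite each other and a methyl ester group on one ring carbon. Where are the reacting atoms in that ring? C1 and C6 are the two ends of a ring double bond, each with one hydrogen and each bonded to a ring carbonyl carbon. The carbonyl carbon on C1 has the ester-bearing ring carbon as its other ring neighbour, and the carbonyl carbon on C6 has a ring carbon with a hydrogen.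

Now the right side: what do you find there? You find one molecule. Two bonds are new: C3-C6 forms, and N2-C1 forms. Is any bond lost outright? None is: C3-N5 drops to a single bond, and C6-C1 drops to a single bond. Both formal charges are gone from the drawing. The new ring has five atoms, C1, C6, C3, N5 and N2, and it shares C6-C1 with the six-membered ring. C1 and C6 are each drawn as stereocentres.

The geometries, the harmonic frequencies and the energies all come from one level, B3LYP-D3(BJ)/def2-SVP in the gas phase; for both reaction energies the reactant side's energy is taken off the product side's: a difference between the separate, relaxed molecules of the two sides; the class is one in which two molecules become one. This step's reaction energy: -26.6 kcal/mol in electronic energy, -21.7 kcal/mol with zero-point energy; the correction is +4.9 kcal/mol. The correction is a change in zero-point energy, the energy that every vibration keeps even at absolute zero: where two molecules join, part of their translation and rotation turns into new vibrations, which add to the product side's zero-point energy. Over 22,029 computed steps of every class in which two molecules become one (up to 28 non-hydrogen atoms), +4.5 kcal/mol is the median correction, and from +3.4 kcal/mol to +5.6 kcal/mol lie four in five; for a step whose class is not counted, that gives: electronic reaction energy plus 4.5 kcal/mol, margin 1.1 kcal/mol. That count is mostly of cycloadditions, though, and a whole class of any kind can lie outside its margin. Counting this class alone, 719 steps give a median correction of +4.9 kcal/mol, four in five between +4.1 kcal/mol and +5.6 kcal/mol; this step's own correction lies inside that range. The finer rule puts the reaction energy with zero-point energy of a further step of the class at its electronic reaction energy plus 4.9 kcal/mol, margin 0.8 kcal/mol, that range's farthest reach from its median; what the margin covers is the correction's spread, not the error of a reaction energy. On this step, by the count of molecules alone, -26.6 kcal/mol plus 4.5 kcal/mol gives -22.1 kcal/mol, 0.4 kcal/mol from the computed -21.7 kcal/mol: inside the count's margin of 1.1 kcal/mol. With the class's median, -26.6 kcal/mol plus 4.9 kcal/mol, the estimate for this step, -21.7 kcal/mol, meets the computed value to the tenth; of the two the class's rule lands nearer.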